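`[CuH:1]<-1<-2(<-[P](C)(CCC[P]1(C)C)C)<-[CH2:4]=[CH:3]2Cn1c(=O)n2c(c(nc2C)C)cn1`

A: The organic partner is an allyl group on a ring nitrogen of a fused pair of rings, and its alkene carbons C3 and C4 are held side-on by Cu1.
B: What are those rings?
A: A six-membered ring with a carbonyl between two nitrogens, fused to a five-membered ring with two methyl groups, and one nitrogen is shared by both rings.
B: Let me see the whole step.
A: Here it is: `[CuH:1]<-1<-2(<-[P](C)(CCC[P]1(C)C)C)<-[CH2:4]=[CH:3]2Cn1c(=O)n2c(c(nc2C)C)cn1>>[Cu:1]<-1(<-[P](CCC[P]1(C)C)(C)C)[CH2:4][CH2:3]Cn1ncc2c(nc(C)n2c1=O)C`.
B: What kind of step is it?
A: The drawing shows an insertion of an alkene into a copper-hydrogen bond that leaves copper on the end carbon.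
B: What else sits on the metal?
A: H1 is bonded to Cu1 as well. In the starting complex Cu1 holds bis(dimethylphosphino)propane. Both phosphorus atoms hold Cu1, in a six-membered ring.
B: Which atoms move?
A: As drawn, C3-H1 forms, and Cu1-H1 and Cu1-C3 break.
B: Does the other regiochemistry enter?
A: The direction of addition was set by the drawing and not found by the calculation, and the direction with Cu1 on C3 is not told here.
B: And the fused rings, were they tried as well?
A: No other reactive group of the molecule was tried.
B: Where does the complex come from?
A: This is one step of the cycle, from a complex treated as already formed.
B: And the numbers?
A: Both energies and geometries are those of the neural network potential OrbMol v2; the potential was trained to reproduce ωB97M-V/def2-TZVPD, and a small network, taught at that level on copper hydride insertions that leave copper on the inner carbon and on like steps at other metals, but on none that leave copper on the end carbon, corrected both geometries and energies.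
B: Which spin state?
A: All three points were computed with paired spins, as a singlet.
B: What are the lengths around the metal?
A: At the start Cu1-H1 is 1.59 Å, at the transition state 1.61 Å. Cu1-C3 moves from 2.16 Å at the start to 2.10 Å in the transition structure.
B: And on the organic side?
A: C3-C4 is 1.36 Å at the start and 1.42 Å in the transition state. At the transition state C3-H1 comes to 1.65 Å.
B: What about the lengths at the end?
A: Bond lengths at the end are left out, as too few were checked.
B: Now the energies?
A: Barriers are counted from the starting form, in gas-phase electronic energy. This step has a 9.4 kcal/mol barrier. One starting conformer stands behind the barrier.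
B: Where does the step finish?
A: The second minimum sits 13.8 kcal/mol below the first.
B: What do those energies leave out?
A: The electronic energies contain no zero-point energy, while a hydrogen moves in this step.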